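Start with what the drawings show. The diazo compound `Clc1ccc([CH:9]=[N+:8]=[N-:1])cc1` carries a chlorophenyl ring and one hydrogen on C9, and C9 is tied through N8 to the terminal nitrogen N1. The alkene `C[C:7]1=[CH:5]C1` is a three-membered ring whose double bond joins C7, which bears a methyl group, to C5, which bears a hydrogen; a methylene group bridges the two.

Which bonds can be made? The dipole can lie across the double bond in two ways. In path 2 and path 1 the new bonds are C9-C7 and N1-C5. In path 4 and path 3 the new bonds are C9-C5 and N1-C7. The two products of each pair are drawn with opposite configuration marks at C7 and C5. The products are `C[C@]12C[C@H]1N=N[C@@H]2c1ccc(Cl)cc1` for path 2, `C[C@@]12C[C@@H]1N=N[C@@H]2c1ccc(Cl)cc1` for path 1, `C[C@]12C[C@H]1[C@@H](c1ccc(Cl)cc1)N=N2` for path 4 and `C[C@@]12C[C@@H]1[C@@H](c1ccc(Cl)cc1)N=N2` for path 3. In each case the reacting atoms close a ring of five atoms at the transition state.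

What would one expect from the structures alone? The forecaster reasoned that the methyl group pushes electron density toward the unsubstituted alkene carbon. It reasoned that the diazo carbon should therefore pair with that carbon (probably a mistaken inference, since the diazo carbon is itself the nucleophilic end of the dipole), and that this pairing would also keep the aryl-bearing and methyl-bearing carbons apart. The forecaster expected that paths 3 and 4 would have the smaller barriers on these two grounds. Within each pair the forecaster thought that the approach placing the aryl group away from the bridging methylene would be the less encumbered one, and it assumed that path 3 and path 1 would be those approaches, mistakenly in the case of the latter, whose drawn product has the aryl group on the same side as the methylene.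

How do the barriers stand? For the energies, what follows is electronic energy at ωB97M-V/def2-TZVP on geometries from B3LYP-D3(BJ)/def2-SVP in the gas phase wherever nothing else is named, with each barrier counted from the separated molecules. On the order of the four, the blind forecast that the barriers would rise in the order path 3, path 4, path 1 and path 2 stays open: the calculation does not settle it: in rising order of the barrier in electronic energy above the separated molecules at ωB97M-V/def2-TZVP//B3LYP-D3(BJ)/def2-SVP in the gas phase: path 3, 11.2 kcal/mol, and path 4, 11.3 kcal/mol, and path 2, 11.4 kcal/mol, and path 1, 11.7 kcal/mol, about the same.

How wide is the spread? Across the four paths the calculation finds a range of 0.5 kcal/mol between the lowest and the highest value of the barrier in electronic energy above the separated molecules at ωB97M-V/def2-TZVP//B3LYP-D3(BJ)/def2-SVP in the gas phase in the series. For path 4 and path 3, the barrier in electronic energy above the separated molecules at ωB97M-V/def2-TZVP//B3LYP-D3(BJ)/def2-SVP in the gas phase of path 4 and that of path 3 lie 0.1 kcal/mol apart, which counts as about the same. For path 3 and path 2, the barrier in electronic energy above the separated molecules at ωB97M-V/def2-TZVP//B3LYP-D3(BJ)/def2-SVP in the gas phase of path 3 and that of path 2 lie 0.2 kcal/mol apart, which counts as about the same.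

What do the transition states look like? A word on terms: by bond order is meant the Wiberg bond order in the IAO basis, at B3LYP-D3(BJ)/def2-SVP. The saddle point of path 2 shows lengths of 2.34 Å for C9-C7 and 2.30 Å for N1-C5 at the transition state of path 2, and C9-C7 and N1-C5 are about equally far along at the transition state of path 2. Path 1 has lengths of 2.35 Å for C9-C7 and 2.31 Å for N1-C5 at the transition state of path 1; at the transition state of path 1, C9-C7 and N1-C5 are about equally far along. The optimised structure of path 4 has lengths of 2.33 Å for C9-C5 and 2.34 Å for N1-C7 at the transition state of path 4, and at the transition state of path 4, C9-C5 and N1-C7 are about equally far along. For path 3 the computed geometry has lengths of 2.30 Å for C9-C5 and 2.35 Å for N1-C7 at the transition state of path 3; there C9-C5 has covered 27% of the way to its product bond order, and N1-C7 has covered 23% of the way to its product bond order. As for the position along the way, the transition state is early in all four paths.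

Where do the paths end? Path 2 comes to a reaction energy of -59.9 kcal/mol in electronic energy between the separate, relaxed molecules of the two sides at ωB97M-V/def2-TZVP//B3LYP-D3(BJ)/def2-SVP in the gas phase on path 2. Path 3 comes to a reaction energy of -61.3 kcal/mol in electronic energy between the separate, relaxed molecules of the two sides at ωB97M-V/def2-TZVP//B3LYP-D3(BJ)/def2-SVP in the gas phase on path 3.

What is the verdict on the fork? In the calculation, path 3 and path 4 lie too close to name a winner.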